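Two bonds have to be made in `COC(=O)C[C:3]#[N+:4][S-:7].c1coc([CH:6]=[CH2:2])c1>>COC(=O)C[C:3]1=[N:4][S:7][C@H:6](c2ccco2)[CH2:2]1`: C3-C2 and S7-C6. No bond is drawn as breaking outright. C2-C6 drops to a single bond, and C3-N4, drawn triple on the left, is drawn double on the right. Reading the left side as a bench chemist does, the left-hand molecule is a short chain: a methyl ester, a methylene, then C3, N4 and S7 in a row, with a formal positive charge on N4 and a formal negative charge on S7. The furan molecule carries a vinyl group, with C6 attached to the ring and C2 as the bare methylene end. C3 bonds to C2 and S7 bonds to C6, so the two ends of that three-atom row close onto the two alkene carbons. The product ring has five atoms, C3, N4, S7, C6 and C2, the formal charges are gone, and the furan ring stays on C6. The step drawn here, read from left to right, is a 1,3-dipolar cycloaddition of a nitrile sulfide to an alkene.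

The saddle point and the minima on both sides were optimised at B3LYP-D3(BJ)/def2-SVP, and every other level here is a single point on those same geometries. Two things are open for me. How high is the barrier between these two molecules and that ring? And how far does the number differ from one level to another? The level is B3LYP-D3(BJ)/def2-SVP in the gas phase and the energies are given in electronic energy, unless something else is named; a barrier is counted from the separated molecules.

Start with the shifts. Take the level that shares its basis set with the geometry's own: in electronic energy in the gas phase, the change from B3LYP-D3(BJ)/def2-SVP to B3LYP/def2-SVP//B3LYP-D3(BJ)/def2-SVP raises the barrier, counted from the separated molecules, by 9.8 kcal/mol. The remaining level has a different basis set as well: in electronic energy in the gas phase, the change from B3LYP-D3(BJ)/def2-SVP to B3LYP/6-31G(d)//B3LYP-D3(BJ)/def2-SVP raises the barrier, counted from the separated molecules, by 9.6 kcal/mol.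

Now the barriers themselves, in the same order of levels. The geometry's own level opens the list, with a barrier in electronic energy above the separated molecules at B3LYP-D3(BJ)/def2-SVP in the gas phase that comes to 0.6 kcal/mol. Next comes a barrier in electronic energy above the separated molecules at B3LYP/def2-SVP//B3LYP-D3(BJ)/def2-SVP in the gas phase that comes to 10.5 kcal/mol. The list closes with a barrier in electronic energy above the separated molecules at B3LYP/6-31G(d)//B3LYP-D3(BJ)/def2-SVP in the gas phase that comes to 10.2 kcal/mol.

There is a second place to count from, the complex that the two molecules form on meeting. How high is the saddle point above it? The calculation has a barrier in electronic energy above the complex of the two partners at B3LYP-D3(BJ)/def2-SVP in the gas phase that comes to 10.6 kcal/mol. Counted from the complex of the two partners the barrier in electronic energy at B3LYP-D3(BJ)/def2-SVP in the gas phase is 10.0 kcal/mol higher than counted from the separated molecules. The depth of the complex is no sharp number here: in a double-zeta basis close partners borrow each other's basis functions, and that lowers both the complex and the transition state by a few kcal/mol against the separated molecules.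

That leaves the energy of the whole change, from the two molecules to the ring. For the geometry's own level the figure is a -45.7 kcal/mol reaction energy in electronic energy between the separate, relaxed molecules of the two sides at B3LYP-D3(BJ)/def2-SVP in the gas phase. The same structures then give a -36.4 kcal/mol reaction energy in electronic energy between the separate, relaxed molecules of the two sides at B3LYP/def2-SVP//B3LYP-D3(BJ)/def2-SVP in the gas phase. The last entry is a -37.1 kcal/mol reaction energy in electronic energy between the separate, relaxed molecules of the two sides at B3LYP/6-31G(d)//B3LYP-D3(BJ)/def2-SVP in the gas phase. Outside that comparison, ωB97M-V/def2-TZVP, which benchmarks usually find more accurate, gives this step a barrier of 15.4 kcal/mol above the complex of the two partners and a reaction energy of -53.1 kcal/mol on the same geometries.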